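I start with what is drawn. The reactant is `CO[CH2:6][C@H:4]1C[O:7]1`. It holds a three-membered ring made of O7, C4 and one unlabelled methylene carbon. C4 carries H4 and, outside the ring, the methylene carbon C6. C6 is bonded to a methoxy oxygen, and that oxygen carries a methyl group.

Now the products. One is `C1[O+:7]=[C-:4]1`, the other is `CO[CH3:6]`. I read off what must happen. C6-C4 breaks. C4-H4 breaks. C6-H4 forms. So H4 moves from the ring carbon to its exocyclic neighbour, and the side chain leaves as an ether. C4 stays in the small ring with only two partners. The drawing gives it a negative formal charge next to a positive O7. C4, C6 and H4 are the three atoms that form a ring at the transition state. O7 stands outside that ring.

What would one expect from this alone? The forecaster reasoned that two bonds are given up for one new bond and a divalent carbon, so that the step should cost a great deal of energy. It reasoned that the reverse step should meet almost no resistance, so the barrier should sit close above the reaction energy. From that the forecaster concluded that the transition state would be late, with H4 expected to sit largely on C6 already. On sequence, the forecaster argued from the reverse reaction, where it thought the hydrogen transfers before the carbon-carbon bond closes. Run backward, C6-C4 should then change before C4-H4. The forecaster pictured one transition state but a path that would run in two stages, a stretching of the carbon-carbon bond and then a hydrogen transfer.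

I commit to that picture and walk the path. Two conventions are needed. For energies, barriers are counted from the minimum at the reactant end of the path; unless something else is named they are given in electronic energy, in the gas phase, at B3LYP-D3(BJ)/def2-SVP. For the bonds, bond orders are Wiberg bond orders in the IAO basis.

I begin near the reactant end and look at where H4 stands relative to C6. In the calculation, at 3% of the stretch of the path in which the bonds change the electronic energy at B3LYP-D3(BJ)/def2-SVP in the gas phase is 38.1 kcal/mol above the minimum at the reactant end of the path, with C6-H4 at 2.47 Å (bond order 0.00), C4-H4 at 1.10 Å (0.93), C6-C4 at 2.00 Å (0.82).

Next I look for the top of the path and at the same three bonds there. The computed path shows that at 37% of that stretch the energy is 85.5 kcal/mol, with C6-H4 at 1.66 Å (bond order 0.14), C4-H4 at 1.13 Å (0.78), C6-C4 at 2.26 Å (0.62).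

Where is that top within the stretch? The transition state lies at 37% of the stretch of the path in which the bonds change. On the position, then: the blind forecast that the transition state would be late does not hold: judged by how far the bond changes have come, the transition state is early.

How high is it? The saddle point corresponds to a barrier of 85.5 kcal/mol in electronic energy above the minimum at the reactant end of the path at B3LYP-D3(BJ)/def2-SVP in the gas phase. A single-point energy on the same geometry yields a barrier of 92.5 kcal/mol in electronic energy above the minimum at the reactant end of the path at ωB97M-V/def2-TZVP//B3LYP-D3(BJ)/def2-SVP in the gas phase. As for the height, the blind forecast of 82.0 kcal/mol for the barrier in electronic energy above the minimum at the reactant end of the path at B3LYP-D3(BJ)/def2-SVP in the gas phase came out 3.5 kcal/mol too low.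

Which bond has come furthest at the top? C6-C4 is further along than C4-H4 at the transition state. Likewise, at the transition state, C6-C4 is further along than C6-H4.

Now the midpoints of the two breaking bonds. C6-C4 reaches half of its change at 44% of the stretch of the path in which the bonds change. C4-H4 reaches half of its change at 49% of that stretch.

Concerning the sequence along the whole path, the blind forecast that C6-C4 would change before C4-H4 along the path has the numbers leaning in its favour: they put C6-C4 ahead, though not by enough on every measure for a firm call.

That leaves the shape of the path. The forecast that the path would run in two stages does not hold: along the path the bonds change in one stage.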